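I start with what is drawn. The cyclopentyl member runs as `CO[C:6](=[CH2:1])[O:9][CH2:8][C:3]#[C:5]C1CCCC1>>CO[C:6]([CH2:1][C:5](C1CCCC1)=[C:3]=[CH2:8])=[O:9]`. The other member starts from `[CH2:1]=[C:6](OC)[O:9][CH2:8][C:3]#[C:5]c1cccc(C#N)c1`. C6 bears the methoxy group and O9, and its methylene end is C1. O9 is joined to C8, and C8 to the alkyne carbon C3. C5 is the other alkyne carbon. I see one change, and it sits on C5: a cyclopentyl group in one member, a 3-cyanophenyl group in the other. C5 gains a bond. The change sits directly on a reacting atom.

Now I commit to the bonds. C1-C5 forms. O9-C8 breaks. C6-O9 rises to a double bond, in the ester group. C1-C6 drops to a single bond. C8-C3 rises to a double bond. C3-C5 drops to a double bond, and the alkyne becomes an allene. The reacting atoms form a ring of six at the transition state.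

What would the group on C5 do to the barrier? The forecaster reasoned that an aryl ring on C5 would conjugate with the developing allene and with the density pushed in from C1. The forecaster reasoned that the meta cyano group would draw density out of the ring and make C5 a better acceptor. The forecaster thought that a saturated cyclopentyl ring would offer no such delocalization and would be mildly donating. It expected the aryl member to have the lower barrier. It also guessed the size of the gap between the two.

The level is ωB97M-V/def2-TZVP//B3LYP-D3(BJ)/def2-SVP in the gas phase, the energies are given in electronic energy and a barrier is counted from the reactant at its lowest located minimum, unless something else is named. The blind forecast that the 3-cyanophenyl member would have the lower barrier holds: the barrier in electronic energy above the reactant at its lowest located minimum at ωB97M-V/def2-TZVP//B3LYP-D3(BJ)/def2-SVP in the gas phase for the cyclopentyl member, 26.3 kcal/mol, is higher than that for the 3-cyanophenyl member, 25.2 kcal/mol. On the size of the gap, the blind forecast of 2.5 kcal/mol for the gap by which the 3-cyanophenyl member would lie below the other, both barriers taken in electronic energy above the reactant at its lowest located minimum at ωB97M-V/def2-TZVP//B3LYP-D3(BJ)/def2-SVP in the gas phase, came out 1.4 kcal/mol too large, which counts as a hit. Going from the cyclopentyl member to the 3-cyanophenyl member, the barrier in electronic energy above the reactant at its lowest located minimum at ωB97M-V/def2-TZVP//B3LYP-D3(BJ)/def2-SVP in the gas phase of the 3-cyanophenyl member lies 1.1 kcal/mol below that of the cyclopentyl member.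

I turn to the two transition states. For them, by bond order is meant the Wiberg bond order in the IAO basis, by charge the IAO charge, at B3LYP-D3(BJ)/def2-SVP. The transition state is early in both members. The group stands on C5. The next bond to ask about is C1-C5. Then comes O9-C8, with the atoms around it. For these, the two members are about the same in the mean share of their change in bond order that the two forming and breaking bonds have made, the charge on C1, the charge on O9, the charge on C8 and the synchronicity, all at the transition state.

One atom is left: C5 itself, the carrier of the group. The charge on C5 at the transition state of the cyclopentyl member, 0.02 e, is more positive than that at the transition state of the 3-cyanophenyl member, -0.01 e.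

Where does the step end? The reaction energy in electronic energy between the reactant and the product, each at its lowest located minimum at ωB97M-V/def2-TZVP//B3LYP-D3(BJ)/def2-SVP in the gas phase for the cyclopentyl member, -37.0 kcal/mol, is higher than that for the 3-cyanophenyl member, -40.3 kcal/mol.

I look at the two barriers once more, from the method that gave the geometries. The barrier in electronic energy above the reactant at its lowest located minimum at B3LYP-D3(BJ)/def2-SVP in the gas phase for the 3-cyanophenyl member, 20.6 kcal/mol, is lower than that for the cyclopentyl member, 22.0 kcal/mol.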